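Here is the step, and I take its bonds first. `[RhH2+:5]<-1<-2(<-[CH:4](=[CH2:7]1)[C@H]1[O:3]N=C(NC(=O)/C(C#N)=N/OC)C1)(<-[OH:1]C)<-[P:2](c1ccccc1)(c1ccccc1)CC[P:6]2(c1ccccc1)c1ccccc1>>[RhH+:5]<-1(<-[P:2](c2ccccc2)(c2ccccc2)CC[P:6]1(c1ccccc1)c1ccccc1)([C@H:4]([C@H]1[O:3]N=C(C1)NC(/C(C#N)=N/OC)=O)[CH3:7])<-[OH:1]C` C7-H5 forms, and Rh5-H5 and Rh5-C7 pass into an agostic contact. What happens here is a hydride shift from a cationic rhodium dihydride to the end carbon of a bound alkene.

Now the metal. In the starting complex Rh5 holds bis(diphenylphosphino)ethane and methanol. I also see a second hydride on Rh5, and the alkene sits side-on through C4 and C7. C4 carries a five-membered ring that holds O3 next to a nitrogen. Further out, that ring bears an amide with a nitrile and a methoxy imine on one carbon. In the drawn end, C4 sits on Rh5 as an alkyl carbon and C7 is a methyl group. Rh5 keeps both phosphorus atoms, the methanol and its other hydride. The system is a singly charged cation, treated without a counterion. The source of both energies and geometries is OrbMol v2, a neural network potential. One arrangement of the ligands was computed. The alkene starts lined up with the bond from Rh5 to H5, so no turn is in the barrier.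

A blind forecast came first; it saw the drawing, the type of step and a note on the start, and no number. The forecaster took the metal for a crowded centre and thought the hop of H5 onto the terminal carbon needed little reorganisation, with the metal staying on the substituted carbon as a secondary alkyl. It reasoned that a cationic metal polarises the alkene strongly and that the strong donors weaken the bond to the hydride, and it looked for a low barrier, part of the cost coming from the phenyl groups and the ring adjusting as the alkyl formed. It weighed the relief of crowding and the new bond to hydrogen against a product that was formally unsaturated and hindered. A weak contact from the new methyl group or the ring oxygen seemed unlikely to replace the lost hold on the alkene, and it settled on moderate exothermicity. It pictured a fairly early saddle with real hydride transfer under way and H5 clearly on the metal.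

Now the calculation. I follow the moving hydrogen. At the transition state Rh5-H5 stands at 1.63 Å; it is 1.58 Å in the reactant form and 1.89 Å in the product form. For Rh5-H5 at the saddle point the guess stood at 1.70 Å, 0.07 Å too long. In the reactant form Rh5-C7 is 2.26 Å, at the saddle point 2.23 Å, in the product form 2.35 Å. The angle Rh5-H5-C7 reads about 90° at the saddle point, against 70° in the reactant form and 97° in the product form. No length is given for C7-H5 at the transition state, where the method is less sure. C7-H5 is 1.18 Å in the product form. The drawing omits it, but at the end H5 and C7 are still held by Rh5, an agostic contact.

Next I turn to the old alkene, a single bond in the drawn end. C4-C7 passes from 1.38 Å through 1.42 Å at the saddle point to 1.50 Å. Rh5-C4 goes from 2.14 Å at the transition state to 2.07 Å in the product form. Then the phosphorus atoms. Rh5-P2 is 2.37 Å in the reactant form, 2.32 Å in the transition structure and 2.23 Å in the product form. Rh5-P6 stands at 2.31 Å in the transition structure, against 2.26 Å in the reactant form and 2.35 Å in the product form. One contact remains, between the methanol and the ring. At the transition state the distance H1···O3 measures 1.9 Å; it is 1.9 Å in the reactant form and 1.8 Å in the product form.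

OrbMol v2 aims to copy ωB97M-V/def2-TZVPD, and a small network taught at this level on similar steps corrected the electronic energies. Now I can count. Gas-phase electronic energy is meant, measured from the starting form. The step has a 4.1 kcal/mol barrier. One starting conformer stands behind the barrier. For the barrier the guess was 7.0 kcal/mol, 2.9 kcal/mol too high. The end lies 1.6 kcal/mol below the start. That leaves 5.7 kcal/mol for the reverse step. The guess for end minus start, -7.0 kcal/mol, lay 5.4 kcal/mol too low. Electronic energies hold no zero-point energy, while a hydrogen moves in this step. The earlier and later steps of the cycle were left out.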